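`c1ccc(O[C:5](=[CH2:1])[CH2:9][O:4][C:7]#[N:6])cc1>>c1ccc(O[C:5]([CH2:1][N:6]=[C:7]=[O:4])=[CH2:9])cc1`

`C[Si](C)(C)[C:5](=[CH2:1])[CH2:9][O:4][C:7]#[N:6]>>C[Si](C)(C)[C:5]([CH2:1][N:6]=[C:7]=[O:4])=[CH2:9]`

Read from left to right, both reactions drawn here are of one class: each is a [3,3]-sigmatropic rearrangement of an allylic cyanate or thiocyanate to an isocyanate or isothiocyanate.

The single change between the two structures is the group on C5: a phenoxy group, bound through its oxygen, in the phenoxy member, and a trimethylsilyl group, bound through silicon, in the trimethylsilyl member. Everything else in the two reactants is the same. C5 is the middle atom of a three-carbon unit: it carries the methylene end C1 by a double bond and the methylene C9 by a single bond. C9 bears O4, and O4 is joined to C7, which is triply bonded to N6. In both members the N6-C1 bond forms and the O4-C9 bond breaks, in the same step. C5-C1 drops to a single bond, C9-C5 rises to a double bond, C7-O4 rises to a double bond and N6-C7 drops to a double bond. The reacting atoms C1, C5, C9, O4, C7 and N6 form a ring of six atoms at the transition state. The changed group lies outside that ring, on C5, an atom that keeps its three neighbours and stands next to both C1 and C9, the carbons at which a bond forms and a bond breaks. The products are allylic isocyanates: C1 now carries the chain of N6, C7 and O4, and C9 is the new methylene end.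

Both members' barriers are counted from the reactant at its lowest located minimum; electronic energy and the gas phase hold for every barrier here; the geometries come from B3LYP-D3(BJ)/def2-SVP for both levels; at 1.0 kcal/mol or less a gap counts as too close to call.

The barriers at B3LYP/def2-SVP are 20.1 kcal/mol for the phenoxy member and 17.2 kcal/mol for the trimethylsilyl member; the trimethylsilyl member's is the lower by 2.9 kcal/mol.

The phenoxy member's barrier stands at 18.3 kcal/mol and the trimethylsilyl member's at 15.2 kcal/mol at B3LYP-D3(BJ)/def2-SVP; the gap is 3.1 kcal/mol, and the lower barrier is the trimethylsilyl member's.

Between B3LYP/def2-SVP and B3LYP-D3(BJ)/def2-SVP the two barriers move by -1.8 kcal/mol (the phenoxy member) and -2.0 kcal/mol (the trimethylsilyl member); the gap, the trimethylsilyl member's barrier less the phenoxy member's, goes from -2.9 kcal/mol to -3.1 kcal/mol: a move of 0.2 kcal/mol.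

Over 206 counted pairs, made of 148 reactions of this class, 1.5 kcal/mol is the median size of a barrier's move and 0.5 kcal/mol that of a gap's; eight of ten gaps move by 1.2 kcal/mol or less; counted over the 144 pairs whose gap is called at B3LYP/def2-SVP: the same order at B3LYP-D3(BJ)/def2-SVP in 132, the other order in none, too close to call in 12; this pair is among those counted.

For a further pair of this class, the gap at B3LYP-D3(BJ)/def2-SVP is usually found within 1.2 kcal/mol of the gap at B3LYP/def2-SVP; the barriers themselves move at least twice as far: 1.5 kcal/mol in the median against 0.5 kcal/mol; these numbers are on the change of level alone, not on how true either level is.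

The gap of this pair moves by 0.2 kcal/mol, which lies within the 1.2 kcal/mol of eight in ten; the pair's order holds: the trimethylsilyl member has the lower barrier at B3LYP/def2-SVP and at B3LYP-D3(BJ)/def2-SVP.

How often such an estimate holds was counted on some computed cases of the class; for further cases it may hold less often.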